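Take the bonds you have to make and break in `Brc1ccc([C:5]#[CH:2])cc1.C[B:9](C)[Cl:4]>>C[B:9](C)/[CH:2]=[C:5](/c1ccc(Br)cc1)[Cl:4]`: C2-B9 and C5-Cl4 are new on the right, and B9-Cl4 is gone. As drawn, from left to right, this step is a haloboration of an alkyne, boron and the halogen adding to one side over four centres. What are you looking at on the left? One molecule is a benzene ring carrying a bromine atom and, para to it, a terminal alkyne; C5 is the alkyne carbon joined to the ring, and C2 is the end carbon, with one hydrogen on it. The other molecule is chlorodimethylborane, in which B9 has three neighbours: two methyl groups and Cl4. And on the right? You have a single molecule, an alkenylborane, and C2-C5, a triple bond on the left, is a double bond here. Which carbon takes which atom? C2, the end carbon, carries its hydrogen and the dimethylboryl group, while C5 carries the para-bromophenyl ring and Cl4, which passes from B9. Across the double bond, the drawing has B9 and Cl4 cis to each other, and the ring trans to B9. Electronic energies in the gas phase are used throughout; one set of geometries, optimised at B3LYP-D3(BJ)/def2-SVP, serves both levels; by reaction energy is meant the difference between the separate, relaxed molecules of the two sides. From M06-2X/def2-TZVP to ωB97M-V/def2-TZVP this step's reaction energy goes from -9.8 kcal/mol to -11.2 kcal/mol; the shift is -1.4 kcal/mol. Among the 62 steps counted for this class, the shift has a median of -1.2 kcal/mol, eight of ten from -1.7 kcal/mol to -0.5 kcal/mol; among those counted, this step lies inside that span. For a further step in this class, the reaction energy at ωB97M-V/def2-TZVP is estimated as the one at M06-2X/def2-TZVP less 1.2 kcal/mol; the margin is 0.7 kcal/mol, that span's farthest reach from its median; the margin is on the shift between the two levels alone, not on how accurate either level is. This step by the rule: -9.8 kcal/mol less 1.2 kcal/mol comes to -11.0 kcal/mol, where ωB97M-V/def2-TZVP gives -11.2 kcal/mol, a gap of 0.2 kcal/mol, inside the margin.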